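Let us write the step out in full: `C[N-:4][N+:2]#[C:3]C(F)(F)F.COC(C[C:8]#[CH:1])OC>>COC(C[c:8]1[n:4](C)[n:2][c:3](C(F)(F)F)[cH:1]1)OC`. Two bonds have to be made, C3-C1 and N4-C8, and nothing is drawn as breaking. Among the bonds that stay, C3-N2 and C1-C8 are triple on the left and ring bonds on the right, and N2-N4 ends up in the ring as well. We can read the substituents straight off the drawing: C3 carries the trifluoromethyl group, N4 the methyl group, C8 the side chain with its two methoxy groups, and C1 its hydrogen. C3 is joined to C1, C1 to C8, C8 to N4, N4 to N2 and N2 to C3, so the right-hand side holds a five-membered ring. As drawn, from left to right, this step is a 1,3-dipolar cycloaddition of a nitrile imine to an alkyne.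

At the saddle point the reacting atoms form a ring of five atoms. That saddle point and the minima on both sides are optimised at B3LYP-D3(BJ)/def2-SVP, and each further level is a single point on those geometries. So we have three questions for the board. How high is this saddle point above the separated molecules? How far do the numbers differ from level to level? And what reaction energy belongs to each level?

We need a convention for the energies: unless something else is named, an energy here is an electronic energy at B3LYP-D3(BJ)/def2-SVP in the gas phase and a barrier is counted from the separated molecules.

We begin with the level of the geometry itself. The calculation finds a barrier that comes to 3.1 kcal/mol in electronic energy above the separated molecules at B3LYP-D3(BJ)/def2-SVP in the gas phase. Now we exchange the basis set and write down a barrier that comes to 2.0 kcal/mol in electronic energy above the separated molecules at B3LYP-D3(BJ)/6-31G(d)//B3LYP-D3(BJ)/def2-SVP in the gas phase. The next entry on our board is a barrier that comes to 8.9 kcal/mol in electronic energy above the separated molecules at B3LYP/def2-SVP//B3LYP-D3(BJ)/def2-SVP in the gas phase. Then comes a different functional with its own basis set, which yields a barrier that comes to 5.8 kcal/mol in electronic energy above the separated molecules at PBE0-D3(BJ)/def2-TZVP//B3LYP-D3(BJ)/def2-SVP in the gas phase. The final pair of entries stands on the same geometries, and its first member brings a barrier that comes to 5.9 kcal/mol in electronic energy above the separated molecules at M06-2X/6-31G(d)//B3LYP-D3(BJ)/def2-SVP in the gas phase. Its companion on those geometries brings a barrier that comes to 7.7 kcal/mol in electronic energy above the separated molecules at M06-2X/6-311+G(d,p)//B3LYP-D3(BJ)/def2-SVP in the gas phase.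

Now the second column, the reaction energies, in the same order. We start from a -119.2 kcal/mol reaction energy in electronic energy between the separate, relaxed molecules of the two sides at B3LYP-D3(BJ)/def2-SVP in the gas phase. Beside it we write a -118.8 kcal/mol reaction energy in electronic energy between the separate, relaxed molecules of the two sides at B3LYP-D3(BJ)/6-31G(d)//B3LYP-D3(BJ)/def2-SVP in the gas phase, and under that a -111.1 kcal/mol reaction energy in electronic energy between the separate, relaxed molecules of the two sides at B3LYP/def2-SVP//B3LYP-D3(BJ)/def2-SVP in the gas phase. The following line holds a -121.4 kcal/mol reaction energy in electronic energy between the separate, relaxed molecules of the two sides at PBE0-D3(BJ)/def2-TZVP//B3LYP-D3(BJ)/def2-SVP in the gas phase. The column closes with a -124.6 kcal/mol reaction energy in electronic energy between the separate, relaxed molecules of the two sides at M06-2X/6-31G(d)//B3LYP-D3(BJ)/def2-SVP in the gas phase and a -118.9 kcal/mol reaction energy in electronic energy between the separate, relaxed molecules of the two sides at M06-2X/6-311+G(d,p)//B3LYP-D3(BJ)/def2-SVP in the gas phase.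

Back to the barriers, and this time we write each single point as a difference from the level of the geometry. We take the entries in the same order again. Starting with the basis set, from B3LYP-D3(BJ)/def2-SVP to B3LYP-D3(BJ)/6-31G(d)//B3LYP-D3(BJ)/def2-SVP the barrier, counted from the separated molecules, falls by 1.1 kcal/mol; both barriers are in electronic energy in the gas phase. On the next line of the board, from B3LYP-D3(BJ)/def2-SVP to B3LYP/def2-SVP//B3LYP-D3(BJ)/def2-SVP the barrier, counted from the separated molecules, rises by 5.8 kcal/mol; both barriers are in electronic energy in the gas phase. For the third entry, from B3LYP-D3(BJ)/def2-SVP to PBE0-D3(BJ)/def2-TZVP//B3LYP-D3(BJ)/def2-SVP the barrier, counted from the separated molecules, rises by 2.7 kcal/mol; both barriers are in electronic energy in the gas phase. Two lines remain. On the first of them, from B3LYP-D3(BJ)/def2-SVP to M06-2X/6-31G(d)//B3LYP-D3(BJ)/def2-SVP the barrier, counted from the separated molecules, rises by 2.8 kcal/mol; both barriers are in electronic energy in the gas phase. And on the final line, from B3LYP-D3(BJ)/def2-SVP to M06-2X/6-311+G(d,p)//B3LYP-D3(BJ)/def2-SVP the barrier, counted from the separated molecules, rises by 4.6 kcal/mol; both barriers are in electronic energy in the gas phase.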